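Which bonds have to be made and broken in `COC(=O)C[C:2]#[C:8][CH2:4][O:5][S@@:7](=O)c1ccccc1>>COC(=O)C[C:2](=[C:8]=[CH2:4])[S@:7](=O)(c1ccccc1)=[O:5]`?

C2-S7 has to form and C4-O5 has to break. As drawn, from left to right, this step is a [2,3] rearrangement of a propargyl sulfinate to an allenyl sulfone.

Take the two sides in turn, starting with the reactant. It is a methyl ester at one end of its chain and a sulfinate at the other. A methylene group links the ester carbonyl carbon to C2, and C2 is joined by a triple bond to C8. C8 carries C4, a methylene carbon, and C4 carries O5. O5 is singly bonded to S7. S7 also bears a phenyl ring and a doubly bonded oxygen atom, which gives it three neighbours in all.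

On the product side the chain ends in an allene. C8-C4 rises to a double bond, and C4 is the terminal methylene carbon of the allene. C8 is its central carbon, with a double bond on each side. C2-C8 is a double bond here, where the reactant has the triple bond. C2 is the substituted end of the allene, and it carries the methylene group of the ester arm and S7. S7 is a sulfone sulfur with four neighbours: C2, the phenyl ring and two doubly bonded oxygen atoms. O5 is one of those two oxygen atoms: O5-S7 rises to a double bond, and S7 is the only neighbour of O5.

One set of geometries, optimised at B3LYP-D3(BJ)/def2-SVP, serves both levels; all energies are electronic energies in the gas phase; by reaction energy is meant the difference between the reactant and the product, each at its lowest located minimum. The reaction energy of this step is -3.1 kcal/mol at B3LYP-D3(BJ)/def2-SVP, -15.3 kcal/mol at B3LYP-D3(BJ)/def2-TZVP: the reaction energy shifts by -12.2 kcal/mol. Within the class, over 78 counted steps, the shift has its median at -14.3 kcal/mol; -15.3 kcal/mol to -13.1 kcal/mol holds eight of ten; among those counted, this step lies over that span. Given a further step of the class, its reaction energy at B3LYP-D3(BJ)/def2-SVP less 14.3 kcal/mol stands for the one at B3LYP-D3(BJ)/def2-TZVP, usually to within 1.2 kcal/mol (how far the span above reaches from its median); it is the shift's spread that the margin measures: how near either level comes to the true value is another matter. Worked on this step, -3.1 kcal/mol less 14.3 kcal/mol makes -17.4 kcal/mol; the value computed at B3LYP-D3(BJ)/def2-TZVP is -15.3 kcal/mol; the difference, 2.1 kcal/mol, is outside the margin.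

How often such an estimate holds was counted on some computed cases of the class; for further cases it may hold less often.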